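The forecaster could see the drawn structures, the bonds that change and the question asked. It could see no computed number: no energy, no length, no charge. Its whole material was this step: `c1ccc([NH2+:9][BH3-:6])cc1.C[C:2](CF)=[O:5]>>c1ccc([NH:9][BH2:6])cc1.C[C@H:2](CF)[OH:5]`.

The step drawn here, read from left to right, is a transfer of two hydrogens from an amine borane to a carbonyl group.

Partner A is `[BH3-:6][NH2+:9]c1ccccc1`, which bears H9, H6, B6 and N9, and partner B is `C[C:2](=[O:5])CF`, which bears C2 and O5. On partner A, H9 sits on N9 and H6 on B6, and a phenyl ring is attached to N9. On partner B, C2 carries O5 by a double bond, along with a methyl group and a fluoromethyl group. As drawn, H9-O5 and H6-C2 form, while H9-N9 and B6-H6 break, and C2-O5 drops to a single bond.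

How high should the barrier be? The forecaster reasoned that the phenyl ring on N9 would make H9 more acidic and so ease the proton's move. It reasoned that the same ring would draw electron density from N9 and B6, and that H6 would be less hydridic as a result. The forecaster expected the fluoromethyl group to make C2 more electrophilic and to lower the barrier for hydride attack. It expected O5 to be slightly less basic toward the incoming proton. The forecaster inferred a figure for the barrier from these opposed effects.

What should the transition state look like? The forecaster assumed that the hydride leg would lead slightly. It expected B6-H6 to be stretched beyond its normal length and H6-C2 to be partly formed. It expected the proton to stay closer to N9, and that would leave H9-O5 long. The forecaster concluded that partial bonds on both legs would place the transition state in the central region of the path.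

Now the calculation, beginning with the barrier. Unless something else is named, an energy here is an electronic energy at ωB97M-V/def2-TZVP on geometries from B3LYP-D3(BJ)/def2-SVP in the gas phase and a barrier is counted from the complex of the two partners. Level after level on the same structures (the saddle point and the minima on both sides, from B3LYP-D3(BJ)/def2-SVP), the barrier in electronic energy above the complex of the two partners in the gas phase reads 11.8 kcal/mol at B3LYP-D3(BJ)/def2-SVP, 14.0 kcal/mol at B3LYP-D3(BJ)/6-31G(d), 14.1 kcal/mol at M06-2X/def2-TZVP, 15.6 kcal/mol at ωB97X-D/def2-TZVP and 16.0 kcal/mol at ωB97M-V/def2-TZVP. The blind forecast of 22.0 kcal/mol for the barrier in electronic energy above the complex of the two partners at ωB97M-V/def2-TZVP//B3LYP-D3(BJ)/def2-SVP in the gas phase lies 6.0 kcal/mol over the calculated value.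

What is the energy of the whole step? It comes with a reaction energy of -18.8 kcal/mol at ωB97M-V/def2-TZVP//B3LYP-D3(BJ)/def2-SVP in the gas phase, in electronic energy, between the minima at the two ends of the path.

What does it take to bend the partners into shape? The electronic distortion energy of partner A at B3LYP-D3(BJ)/def2-SVP in the gas phase, 19.1 kcal/mol, is larger than that of partner B, 15.9 kcal/mol. Set against that is an electronic interaction energy of -37.4 kcal/mol between the two distorted partners at the transition state at B3LYP-D3(BJ)/def2-SVP in the gas phase. And the frontier orbitals of the two partners? The gap from the HOMO of partner A to the LUMO of partner B at B3LYP-D3(BJ)/def2-SVP, 6.3 eV, and the gap from the HOMO of partner B to the LUMO of partner A at B3LYP-D3(BJ)/def2-SVP, 6.3 eV, are about the same.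

Which lengths does the transition state have? Start at boron, where the path runs from B6-H6 at 1.23 Å at the reactant end of the path to B6-H6 at 1.36 Å at the transition state. The forecast of 1.40 Å for B6-H6 is 0.04 Å longer than the calculated value and counts as a hit.

At oxygen, the optimised structure has H9-O5 at 1.37 Å, against H9-O5 at 0.97 Å at the product end of the path. The blind forecast of 1.50 Å for H9-O5 at the transition state is 0.13 Å longer than the calculated value. The two remaining bonds show H6-C2 at 1.39 Å and H9-N9 at 1.14 Å.

What kind of path connects the two ends? The path runs in one stage. On the nitrogen and oxygen side, along the path H9-O5 and H9-N9 change together.

How much charge has passed between the partners? Charges are IAO charges and bond orders are Wiberg bond orders in the IAO basis, at B3LYP-D3(BJ)/def2-SVP. In the calculation, partner A has given up 0.26 e of charge at the transition state, and partner B has taken up 0.26 e of charge at the transition state.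

How far have the bonds come? H9-O5 has covered 29% of the way to its product bond order at the transition state, and H6-C2 has covered 44% of the way to its product bond order. For the two breaking bonds, H9-N9 has covered 28% of the way to its product bond order, and B6-H6 has covered 46% of the way to its product bond order. The four forming and breaking bonds have made 37% of their change in bond order on average. The blind forecast that the transition state would be central does not hold: this is an early transition state.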